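On seeing `Fc1ccc(/[CH:7]=[CH:5]\[O:9][CH2:8][CH:3]=[CH2:6])cc1`, the forecaster thought of a single cyclic shift with no intermediate. The drawn structures say what has to happen. O9-C8 breaks and C7-C6 forms. C5-O9 rises to a double bond and C8-C3 rises to a double bond. C7-C5 drops to a single bond and C3-C6 drops to a single bond. The product is the aldehyde `Fc1ccc([C@@H:7]([CH2:6][CH:3]=[CH2:8])[CH:5]=[O:9])cc1`. The six atoms C7, C5, O9, C8, C3 and C6 make up the ring of reacting atoms, and the path treated is the chair.

The forecaster reasoned that the substituents would matter mainly at C7, the carbon that carries the fluorophenyl group. It reasoned that the geometry of the enol ether double bond would force the aryl group into a pseudoaxial place in the chair, and that this would cost some energy. The forecaster argued that the same aryl group should spread out whatever radical or charge character develops at its carbon, and that this should steady the transition state. The para fluorine was thought to be too remote to count. The forecaster concluded that the barrier should come out slightly under that of the parent ether without substituents.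

For the geometry, the forecaster assumed a nearly even change of the two bonds, with breaking expected to run a little in front of forming. It reasoned that the aryl group should delay the closure of the new carbon-carbon bond somewhat, so that this distance would stay the longer of the two. The forecaster judged both sides of the reaction to be closed-shell with comparable bond counts, and it thought that the transition state should therefore be central.

The geometry of the saddle point comes before its energy. The breaking bond starts with O9-C8 at 1.43 Å at the reactant end of the path, and the optimised saddle point has O9-C8 at 2.01 Å at the transition state. For this distance, the forecast of 1.95 Å for O9-C8 is 0.06 Å shorter than the calculated value and counts as a hit. The new bond ends with C7-C6 at 1.56 Å at the product end of the path, while the chair shows C7-C6 at 2.47 Å at the transition state. The forecast of 2.25 Å for C7-C6 is 0.22 Å shorter than the calculated value.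

Distances alone do not tell how much bonding has changed hands. In what comes next, by bond order is meant the Wiberg bond order in the IAO basis, by charge the IAO charge, at B3LYP-D3(BJ)/def2-SVP. The computed saddle point carries an O9-C8 bond order of 0.37 at the transition state and a C7-C6 bond order of 0.25. Counted against the product values, O9-C8 has covered 60% of the way to its product bond order, and C7-C6 has covered 26% of the way to its product bond order. Breaking thus runs further in front of forming than the forecaster expected. The four bonds of the ring that only change their order are found with a C5-O9 bond order of 1.43, a C8-C3 bond order of 1.41 and a C7-C5 bond order of 1.43; the fourth has a C3-C6 bond order of 1.55. Over the pair that forms and breaks, the two forming and breaking bonds have made 43% of their change in bond order on average. On the place of the saddle point along the path, the blind forecast that the transition state would be central holds: the transition state is central.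

There remains the height of the climb. As a convention for the energies, barriers are counted from the reactant at its lowest located minimum; unless something else is named they are given in electronic energy, in the gas phase, at ωB97M-V/def2-TZVP//B3LYP-D3(BJ)/def2-SVP. The step as a whole has a reaction energy of -16.2 kcal/mol in electronic energy between the separate, relaxed molecules of the two sides at ωB97M-V/def2-TZVP//B3LYP-D3(BJ)/def2-SVP in the gas phase. The calculation finds a barrier of 31.3 kcal/mol in electronic energy above the reactant at its lowest located minimum at ωB97M-V/def2-TZVP//B3LYP-D3(BJ)/def2-SVP in the gas phase. Set against this number, the blind forecast of 25.0 kcal/mol for the barrier in electronic energy above the reactant at its lowest located minimum at ωB97M-V/def2-TZVP//B3LYP-D3(BJ)/def2-SVP in the gas phase lies 6.3 kcal/mol under the calculated value.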